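`Br[c:1]1o[cH:2][cH:3][cH:4]1.N/C(=[O+]\[B-](F)(F)F)[CH:6]=[CH2:8]`

On seeing the two structures, the forecaster reasoned that the furan ring would serve as the four-carbon component through C1, C4, C3 and C2. It reasoned that the double bond between C6 and C8 would be the two-carbon component. As drawn, two bonds form, C1-C6 and C2-C8, and the product is a bicycle in which the ring oxygen bridges C1 and C2.

Which of the two new bonds would come along sooner? The forecaster argued that the boron group on the carbonyl oxygen should pull electron density out of the amide and out of the alkene. It thought that this pull would be felt above all at the terminal carbon C8. The forecaster reasoned that bromine on C1 would leave the other alpha carbon, C2, as the reactive end of the furan. It therefore expected a short C2-C8 contact and a long C1-C6 contact at the saddle point, and it expected that saddle point to be early.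

How high would the barrier be? The forecaster thought that bringing two molecules together would carry an entropic cost. It reasoned that the activation by the boron group should offset part of that cost, and its figure for the barrier was guessed accordingly.

Now to the calculation, and to names: partner A is `Br[c:1]1[cH:4][cH:3][cH:2]o1`, which bears C1, C2, C3 and C4, and partner B is `[CH2:8]=[CH:6]/C(N)=[O+]/[B-](F)(F)F`, which bears C6 and C8. The reacting atoms form a ring of six atoms at the transition state, in the endo arrangement.

How long are the two contacts there? The optimised saddle point has C1-C6 measuring 2.54 Å at the transition state. On this contact, the forecast of 2.60 Å for C1-C6 is 0.06 Å longer than the calculated value and counts as a hit. The other contact comes out as C2-C8 measuring 1.87 Å. The forecast of 2.05 Å for C2-C8 is 0.18 Å longer than the calculated value.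

How far have the bonds come? A word on terms is needed here: by bond order is meant the Wiberg bond order in the IAO basis, by charge the IAO charge, at B3LYP-D3(BJ)/def2-SVP. In the computed structure C1-C6 has made 22% of its change in bond order at the transition state, and C2-C8 has made 60% of its change in bond order. Over both, the two forming bonds have made 41% of their change in bond order on average. The same structure shows a synchronicity of 0.53 at the transition state. As to where the saddle point lies along the path, the blind forecast that the transition state would be early does not hold: the saddle point is central.

Which way does charge move between the two molecules? The orbital energies come in at this point: the gap from the HOMO of partner B to the LUMO of partner A at B3LYP-D3(BJ)/def2-SVP, 8.7 eV, is larger than the gap from the HOMO of partner A to the LUMO of partner B at B3LYP-D3(BJ)/def2-SVP, 3.8 eV. At the saddle point partner A has given up 0.28 e of charge at the transition state.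

What does it cost to reach this geometry? For the energies a convention applies: barriers are counted from the separated molecules; unless something else is named they are given in free energy (low modes after Grimme, 1 atm), in the gas phase, at B3LYP-D3(BJ)/def2-TZVP//B3LYP-D3(BJ)/def2-SVP. Splitting the electronic barrier into its parts, the 17.7 kcal/mol of electronic energy to distort partner A, the 14.8 kcal/mol of electronic energy to distort partner B and the electronic interaction energy of -28.5 kcal/mol between them add up to the barrier of 4.0 kcal/mol in electronic energy above the separated molecules at B3LYP-D3(BJ)/def2-SVP in the gas phase.

What remains is the height of the barrier in free energy. The calculation arrives at a barrier in free energy (low modes after Grimme, 1 atm) above the separated molecules at B3LYP-D3(BJ)/def2-TZVP//B3LYP-D3(BJ)/def2-SVP in the gas phase that comes to 24.4 kcal/mol. Set against that number, the blind forecast of 23.0 kcal/mol for the barrier in free energy (low modes after Grimme, 1 atm) above the separated molecules at B3LYP-D3(BJ)/def2-TZVP//B3LYP-D3(BJ)/def2-SVP in the gas phase lies 1.4 kcal/mol under the calculated value and counts as a hit.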